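The first reactant, `C=N[NH:4][NH2:6]`, is a chain of one carbon and three nitrogens. N4 carries H4 and is bonded on one side to the imine nitrogen of a methylene imine group, on the other side to N6. N6 is a terminal amino nitrogen, and H6 is one of its two hydrogens. The second reactant, `N=[C:8]=[NH:7]`, has a central carbon, C8, doubly bonded to two nitrogens, each of which bears one hydrogen. N7 is one of these.

What has to change between reactants and products? The products are `[H]/[N:6]=[N:4]\N=C` and `[H]/N=[CH:8]\[NH2:7]`. Two hydrogens change owner. C8-H4 forms and N7-H6 forms; H4-N4 breaks and H6-N6 breaks. N4-N6 rises to a double bond, and N7-C8 drops to a single bond. The six atoms H4, N4, N6, H6, N7 and C8 close a ring of six at the transition state.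

Two hydrogens sit in one ring. Do the two transfers stand at the same point at the saddle point, or is one of them further along? The distances come first. The calculation gives 1.23 Å for C8-H4 and 1.83 Å for N7-H6 and 1.47 Å for H4-N4 and 1.05 Å for H6-N6 at the transition state.

How do these lengths translate into bonding? For what follows, bond orders are Wiberg bond orders in the IAO basis and charges are IAO charges, at B3LYP-D3(BJ)/def2-SVP on the data set's geometries. On the hydrogen that goes to carbon: H4-N4 has made 63% of its change in bond order at the transition state, and C8-H4 has made 62% of its change in bond order. For this pair the calculation finds that H4-N4 and C8-H4 are about equally far along at the transition state.

And the hydrogen that goes to nitrogen? Here H6-N6 has made 16% of its change in bond order at the transition state, and N7-H6 has made 14% of its change in bond order. Set against the other transfer, at the transition state, H6-N6 is less advanced than H4-N4, and C8-H4 is further along than N7-H6 at the transition state. The calculation puts this unevenness as a synchronicity of 0.59 at the transition state.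

What have the two heavy-atom bonds of the ring done? The saddle point shows a bond order of 1.30 for N4-N6 at the transition state and a bond order of 1.55 for N7-C8.

How is charge spread over the two hydrogens and the atoms that receive them? The calculation gives a charge of 0.12 e on H4 and a charge of 0.29 e on H6, beside a charge of 0.17 e on C8 and a charge of -0.55 e on N7.

Which side does the saddle point look like as a whole? By the calculation, on average the four forming and breaking bonds stand at 39% of their change in bond order, and the saddle point is early.

How high is the climb? On the energies, what follows is electronic energy at B3LYP-D3/TZVP in the gas phase wherever nothing else is named, with each barrier counted from the separate reactants, each as the data set optimised it on its own. The energies are the RGD1 data set's own, at B3LYP-D3/TZVP; the set assigned the saddle point to this reaction with a trained classifier and reports no path followed from it at a DFT level; bond orders and charges are ours, at B3LYP-D3(BJ)/def2-SVP on the data set's geometries. The calculation gives a barrier in electronic energy at B3LYP-D3/TZVP in the gas phase (above the separate reactants, each as the data set optimised it on its own) that comes to 47.9 kcal/mol.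

How do the two sides compare? The calculation gives a reaction energy in electronic energy at B3LYP-D3/TZVP in the gas phase (between the molecules of the two sides, each as the data set optimised it on its own) that comes to 0.3 kcal/mol.

What does the way back cost? For it the calculation gives a reverse barrier in electronic energy at B3LYP-D3/TZVP in the gas phase (above the separate products, each as the data set optimised it on its own) that comes to 47.7 kcal/mol. A second calculation, at the more reliable ωB97M-V/def2-TZVP//B3LYP-D3(BJ)/def2-SVP and with each molecule at its lowest located minimum, gives this step a forward barrier of 58.9 kcal/mol.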